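Bonds to make and break in `N#CC[N+:4](=[CH2:2])[CH-:7][C:6]1=[C:3]([CH3:9])CCCC1>>N#CC[N:4]([CH3:2])/[CH:7]=[C:6]1/CCCC[C:3]1=[CH2:9]`: H9-C2 forms, H9-C9 breaks.

As drawn, from left to right, this step is a [1,6] shift of hydrogen from a methyl group, cis to the dipole on the far carbon of the vinyl group, to the methylene end of a vinyl azomethine ylide, giving an N-methyl-1-aminodiene.

The reactant carries two formal charges on neighbouring atoms, plus on N4 and minus on C7. N4 is double-bonded to the methylene carbon C2, and it also bears a cyanomethyl group and C7. C7 is a CH carbon joined to C6, and C6 is double-bonded to C3 inside a six-membered carbocycle. C3 carries the methyl carbon C9, which holds H9 and two further hydrogens. Read along the chain, the atoms run C2, N4, C7, C6, C3, C9, with H9 on the far end. N4-C2 drops to a single bond. C6-C7 rises to a double bond. C3-C6 drops to a single bond. C9-C3 rises to a double bond. The product has no formal charges: C2 is now a methyl group on N4, and C9 is a terminal methylene on C3.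

The geometries come from B3LYP-D3(BJ)/def2-SVP; the barriers, electronic energies in the gas phase, count from the reactant at its lowest located minimum. This step's barrier is 4.4 kcal/mol at B3LYP-D3(BJ)/def2-SVP and 6.6 kcal/mol at B3LYP-D3(BJ)/def2-TZVP: it moves by +2.2 kcal/mol. Computed alike, 127 steps of its class show a median move of +2.2 kcal/mol; eight of ten moves range from +1.8 kcal/mol to +2.5 kcal/mol: this step lies inside that span. For a next step computed alike, put the B3LYP-D3(BJ)/def2-TZVP barrier at the B3LYP-D3(BJ)/def2-SVP barrier plus the class's median, allowance 0.4 kcal/mol: eight of ten or more of the counted steps lay inside. Left as they are, this step's two barriers are 2.2 kcal/mol apart; once the median is added the distance is 0.0 kcal/mol (the sum: 6.6 kcal/mol): within the allowance. This step belongs to the 127 steps counted.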